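What could the forecaster see, and what not? It had the two drawn molecules, the list of bonds that change and the method to be used. It had no energy, no length and no bond order. The whole reaction is `C[C:6](C)=[N+:9]=[N-:2].C[C:5](C=O)=[CH2:1]>>C[C:6]1(C)[N:9]=[N:2][CH2:1][C@@:5]1(C)C=O`, and partner A is `C[C:6](C)=[N+:9]=[N-:2]`, which bears N2, C6 and N9, and partner B is `[CH2:1]=[C:5](C)C=O`, which bears C1 and C5. Two new bonds close a ring of five atoms in the product: C6-C5 forms, and N2-C1 forms. C6 bears two methyl groups. C5 bears a methyl group and the formyl group, while C1 is a plain methylene end and N2 is the terminal nitrogen.

From this the forecaster reasoned toward four things. It thought that the methyl groups on C6 would push up the filled frontier orbital of the diazo compound, and that the formyl group would pull down the empty orbital of the alkene. The forecaster argued that this pairing should make additions of this kind easy in themselves. It reasoned further that the given way of joining the ends would run against the electronic preference. The forecaster pictured two fully substituted carbons having to meet at C6-C5, and it expected their groups to push each other apart. That contact should therefore stay long at the saddle point, in the forecaster's view. The forecaster thought that N2-C1 could close further at no cost, so that it should be somewhat the shorter of the two. Both effects were expected to add to the barrier. The forecaster assumed an exothermic ring closure, and it inferred that the saddle point should come early.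

What has to be known first? The geometry of the saddle point, where the reacting atoms form a ring of five atoms, with the formyl group s-trans to the reacting C1-C5 double bond. Is it a true saddle point? The optimised structure has a single imaginary frequency of 392i cm-1. How long is the carbon-carbon contact there? The calculation finds C6-C5 at 2.39 Å at the transition state. The forecast of 2.42 Å for C6-C5 is 0.03 Å longer than the calculated value and counts as a hit. And the nitrogen end? There the structure shows N2-C1 at 2.02 Å. On this second distance, the forecast of 2.25 Å for N2-C1 is 0.23 Å longer than the calculated value.

A length alone does not tell how much of a bond exists. For that a measure must be fixed: bond orders are Wiberg bond orders in the IAO basis and charges are IAO charges, at B3LYP-D3(BJ)/def2-SVP. By this measure, C6-C5 has made 30% of its change in bond order at the transition state, and N2-C1 has made 44% of its change in bond order. Over the pair, the two forming bonds have made 37% of their change in bond order on average. Do the changes come in separate phases? In the computed path, along the path the bonds change in one stage. Where does that place the saddle point? The blind forecast that the transition state would be early holds: the transition state is early.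

Which way does charge move between the molecules? Two numbers are needed, the orbital gaps in both directions, and the gap from the HOMO of partner A to the LUMO of partner B at B3LYP-D3(BJ)/def2-SVP, 3.6 eV, is smaller than the gap from the HOMO of partner B to the LUMO of partner A at B3LYP-D3(BJ)/def2-SVP, 6.1 eV. In the computed charges, partner A has given up 0.17 e of charge at the transition state.

Now the energies, which need a convention before anything is quoted: barriers are counted from the separated molecules; unless something else is named they are given in electronic energy with zero-point energy, in the gas phase, at ωB97M-V/def2-TZVP//B3LYP-D3(BJ)/def2-SVP. What does it cost to bend each molecule into its shape at the saddle point, and what comes back? In the decomposition, the 20.4 kcal/mol of electronic energy to distort partner A, the 9.9 kcal/mol of electronic energy to distort partner B and the electronic interaction energy of -24.0 kcal/mol between them add up to the barrier of 6.3 kcal/mol in electronic energy above the separated molecules at B3LYP-D3(BJ)/def2-SVP in the gas phase. What lies at the far side? The ring closure comes with a reaction energy in electronic energy with zero-point energy between the separate, relaxed molecules of the two sides at ωB97M-V/def2-TZVP//B3LYP-D3(BJ)/def2-SVP in the gas phase that comes to -31.8 kcal/mol. And how high is the climb itself? The computed answer is a barrier of 11.8 kcal/mol in electronic energy with zero-point energy above the separated molecules at ωB97M-V/def2-TZVP//B3LYP-D3(BJ)/def2-SVP in the gas phase. Against that number, the blind forecast of 16.0 kcal/mol for the barrier in electronic energy with zero-point energy above the separated molecules at ωB97M-V/def2-TZVP//B3LYP-D3(BJ)/def2-SVP in the gas phase lies 4.2 kcal/mol over the calculated value.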